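Student: How do I work through this step from the structures, and how high is its barrier?

Tutor: Begin with the drawing: `c1cc(ccc1-c1cnc(N2[C@H](c3[nH]c4cc(c(Cl)cc4n3)Cl)CCC2)c([c:2]1)N(C[CH:3]=[CH2:1])C(C(C)(N)C)=O)OCC(F)(F)F>>c12[c:2]([C@H:3](CN1C(=O)C(C)(N)C)[CH2:1])c(-c1ccc(cc1)OCC(F)(F)F)cnc2N1[C@H](c2[nH]c3c(n2)cc(Cl)c(c3)Cl)CCC1`. On the left, C2 is a pyridine ring carbon that carries no hydrogen. One ring neighbour of C2 bears a phenyl ring with a trifluoroethoxy group; the other bears an amide nitrogen. That nitrogen also carries the allyl group, with C3 as the inner alkene carbon and C1 as the terminal methylene carbon. The acyl part of the amide has an amino group and two methyl groups on its alpha carbon, and a pyrrolidine ring with a dichlorobenzimidazole stands on the next pyridine carbon.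

The step is an attack of an aryl radical on an allyl group that makes a five-membered ring.

Which bonds change? Comparing the two sides, C3-C2 forms and no drawn bond breaks. C1-C3 drops to a single bond, and on the right C1 is the radical carbon.

Two questions come next: how close are C3 and C2 at the saddle, and how long is C1-C3 there? The computation finds C3-C2 at 2.27 Å in the transition structure and a C1-C3 distance of 1.35 Å at the transition state. To place the second length, set a C1-C3 distance of 1.32 Å at the path's start beside a C1-C3 distance of 1.49 Å at the path's product end. The new bond has a C3-C2 separation of 1.52 Å at the end of the path.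

Now, what is the barrier? For the energies, counting starts at the path's first minimum, in gas-phase electronic energy. Both energies and geometries were taken from a neural network potential named OrbMol v2. The step faces a 7.8 kcal/mol barrier. The barrier belongs to a single initial conformer.

Where does the step finish? The ring closure has a reaction energy that comes to -27.3 kcal/mol from one end of the path to the other. The potential aims to copy ωB97M-V in def2-TZVPD.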